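The bonds to make and break in `C[S@+:6]([CH2-:7])[CH2:1][CH2:9]c1ccc(C#N)cc1>>C[S:6][CH3:7].N#Cc1ccc([CH:9]=[CH2:1])cc1`: H9-C7 forms, H9-C9 breaks, C1-S6 breaks. The step drawn here, read from left to right, is an alpha',beta elimination of a free sulfonium ylide over five centres, the ylide carbon taking the beta hydrogen, giving an alkene and a sulfide.

Left side, one molecule: the sulfonium ylide. S6 carries the formal plus charge. C7, a methylene carbon bonded to S6, carries the formal minus charge. S6 is drawn as a stereocentre with a defined configuration. C1 is the methylene carbon of the chain on S6. C9, bonded to C1, is a benzylic methylene carbon bearing a para-cyanophenyl ring, and H9 is one of its two hydrogens. The five centres are C7, S6, C1, C9 and H9.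

Right side, two molecules. One is dimethyl sulfide: S6 stays bonded to C7 and is no longer bonded to C1, and C7 is now a methyl carbon with the former H9 as its third hydrogen. S6 is no stereocentre here. The other is para-cyanostyrene: C9-C1 rises to a double bond, with C1 as the terminal methylene end and C9 as the vinyl carbon bearing the ring. Neither product has a formal charge.

A single level serves throughout, B3LYP-D3(BJ)/def2-SVP in the gas phase, for geometries and harmonic frequencies too; a reaction energy here is the product side's energy less the reactant side's, taken between the separate, relaxed molecules of the two sides; in this class one molecule becomes two; free energies are for ideal gases at 298.15 K, each species at 1 atm. The correction of this step is -13.0 kcal/mol: its reaction energy is -32.5 kcal/mol in electronic energy and -45.5 kcal/mol in free energy. The entropy term alone comes to -12.1 kcal/mol: two molecules move and turn freely where one did, and what was vibration is now free motion; beside the entropy term stands -0.9 kcal/mol of zero-point energy and thermal enthalpy. Leaving the class aside and counting all 8,144 computed steps in which one molecule becomes two, none larger than 24 non-hydrogen atoms, the middle one of the corrections is -15.1 kcal/mol; four in five stay between -17.1 kcal/mol and -13.3 kcal/mol; for a similar step of a class not counted here: take 15.1 kcal/mol off its electronic reaction energy; margin 2.0 kcal/mol. The margin is too narrow for some kinds of splitting, though, which take off about 18 kcal/mol. Among 50 counted steps of this class the median correction is -12.9 kcal/mol; -13.6 kcal/mol to -11.8 kcal/mol holds four in five; the step told here stands inside that range. For a further step of the class: take 12.9 kcal/mol off its electronic reaction energy to obtain the one in free energy; margin 1.1 kcal/mol, that range's farthest reach from its median; such a margin covers the correction alone and says nothing of how accurate either reaction energy is. On this step, by the count of molecules alone, -32.5 kcal/mol less 15.1 kcal/mol gives -47.6 kcal/mol, 2.1 kcal/mol from the computed -45.5 kcal/mol: outside the count's margin of 2.0 kcal/mol. With the class known, -32.5 kcal/mol less 12.9 kcal/mol comes to -45.4 kcal/mol, which leaves 0.1 kcal/mol to the computed -45.5 kcal/mol, inside the class's margin of 1.1 kcal/mol; on this step the class's rule is the closer of the two.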